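At the reactant end of the path, before any bond has started to change, two separate molecules are present, and the reaction as drawn is `C/[N+:9]([CH2-:5])=[CH:8]/C#N.C[Se][CH:2]=[CH2:3]>>C[Se][C@@H:2]1[CH2:5][N:9](C)[C@@H:8](C#N)[CH2:3]1`.

As drawn, from left to right, this step is a 1,3-dipolar cycloaddition of an azomethine ylide to an alkene.

What does the ylide bring? The ylide `C/[N+:9]([CH2-:5])=[CH:8]/C#N` offers a chain of three atoms: C5, N9 and C8. C5 is a methylene end with a formal negative charge. N9 has a formal positive charge, carries a methyl group, and is doubly bonded to C8 as drawn. C8 holds one hydrogen and a cyano group, so the nitrile carbon is attached directly to a reacting atom.

What does the alkene bring? The alkene `C[Se][CH:2]=[CH2:3]` offers two reacting atoms, C2 and C3, joined by a double bond. C2 holds one hydrogen and a selenium atom, and that selenium carries a methyl group. C3 is a methylene end with no substituent.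

Which atoms become bonded? C8-C3 forms, linking the cyano-bearing carbon of the ylide to the methylene end of the alkene. C5-C2 forms, linking the methylene end of the ylide to the selenium-bearing carbon of the alkene. These are the two new bonds of the step.

What becomes of the bonds already present? C3-C2 drops to a single bond. The drawn structures show nothing breaking: every atom of both molecules stays in the one product. N9 ends with three single bonds, to its methyl group, to C5 and to C8, and the two formal charges of the ylide are gone.

What stands at the far end of the path? The product `C[Se][C@@H:2]1[CH2:5][N:9](C)[C@@H:8](C#N)[CH2:3]1` is a single molecule with a saturated five-membered ring, which runs N9, C5, C2, C3, C8 and back to N9. The ring holds one nitrogen and four carbons. The cyano group stays on C8, the methyl-bearing selenium stays on C2, and the methyl group stays on N9. C3 and C5 are ring methylene groups: C3 stands between the two substituted carbons C2 and C8, and C5 stands between C2 and N9.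

What shape does the path take between these two ends? It passes through a saddle point of endo shape.

Counted from the complex of the two partners, the energies are electronic, at B3LYP-D3(BJ)/def2-SVP in the gas phase; how far a bond has come is measured by the share made of its change in Wiberg bond order from end to end of the path. This step's barrier is 4.3 kcal/mol and its reaction energy -46.5 kcal/mol. The saddle point has C8-C3 at 2.42 Å (bond order 0.27) and C5-C2 at 2.36 Å (bond order 0.30). At the saddle point the two forming bonds have come 27% of their way on the mean; its class, 258 steps computed alike, has a median of 27%, with eight of ten from 20% to 30%: this step lies inside that span. Up to a reaction energy of -43.0 kcal/mol, their median, these steps make up the more downhill half, with saddle points at a median of 26%; the other half at 27%: within a point of each other: in this class the two halves do not part; this step is of the more downhill half. Three classes, computed alike and ordered by their median reaction energies, each with that median and, behind it, the median of how far the bonds have come at its saddle points: this step's class, 258 steps: -43.0 kcal/mol, 27%; a transfer of two hydrogens from an amine borane to a carbonyl group, 97 steps: -15.3 kcal/mol, 38%; a Cope rearrangement, 509 steps: -2.0 kcal/mol, 49%. In this step's class the bonds have come within 7 points of the class's median in eight of ten or more of the steps: so much to allow for on a next step of the class. For steps of this kind the more reliable ωB97M-V/def2-TZVP puts the reaction energy about 9 kcal/mol lower than B3LYP-D3(BJ)/def2-SVP does, which would make it about -56 kcal/mol for this step. At ωB97M-V/def2-TZVP the median reaction energy for this step's class would be about -52 kcal/mol in place of -43.0 kcal/mol.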